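A: The forecaster thought at once of a hydrogen hopping between neighbours. In `O=c1c[cH:5][nH:4]cn1` the atom H5 sits on ring carbon C5, and N4 next door already carries a hydrogen of its own.

B: And the drawn product?

A: It is `O=C1C=[C-:5][NH2+:4]C=N1`. C5-H5 breaks and N4-H5 forms. C5 is left with a formal negative charge, and N4 bears two hydrogens and a formal positive charge. The three reacting atoms close a ring of three at the saddle point.

B: How did the forecaster argue from there?

A: The forecaster reasoned that the bond to be broken would be a strong one. It reasoned that the lone pair on N4 would be tied up in the ring's pi system. The forecaster argued that the product would separate charge and should stand high above the reactant. The forecaster concluded that the transition state should therefore lie toward the product side.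

B: And the distances?

A: The forecaster pictured H5 bridging C5 and N4 in a tight triangle. It reasoned that the small ring should keep both partial bonds short compared with an open hydrogen transfer. The old bond was expected to be considerably stretched.

B: The height of the climb?

A: The forecaster argued that the cost should be very high because no second molecule would relay the hydrogen. It expected the saddle point to stand above the product, though not enormously so.

B: Now the geometry from the calculation. Where does H5 start, and where does it stand at the top?

A: The calculation gives C5-H5 at 1.09 Å at the reactant end of the path. At the saddle point it gives N4-H5 at 1.17 Å and C5-H5 at 1.42 Å at the transition state. The path finishes with N4-H5 at 1.02 Å at the product end of the path.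

B: How are bond orders and charges defined here?

A: In what follows, by bond order is meant the Wiberg bond order in the IAO basis, by charge the IAO charge, at B3LYP-D3(BJ)/def2-SVP. The calculation gives an N4-H5 bond order of 0.53 at the transition state and a C5-H5 bond order of 0.34. On the average over both bonds, the two forming and breaking bonds have made 62% of their change in bond order on average. As for the course of events, along the path the bonds change in one stage.

B: Does the charge drawn on C5 show up at the saddle point?

A: The calculation starts from a charge of -0.03 e on C5 at the reactant end of the path and a charge of 0.16 e on H5. At the top it gives a charge of -0.25 e on C5 at the transition state and a charge of 0.32 e on H5.

B: Then the energies. Under which convention?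

A: A word on that: what follows is electronic energy at M06-2X/def2-TZVP on geometries from B3LYP-D3(BJ)/def2-SVP in the gas phase wherever nothing else is named, with each barrier counted from the minimum at the reactant end of the path. The calculation gives a 103.3 kcal/mol barrier in electronic energy above the minimum at the reactant end of the path at M06-2X/def2-TZVP//B3LYP-D3(BJ)/def2-SVP in the gas phase. For the step as a whole it gives a reaction energy of 84.3 kcal/mol in electronic energy between the minima at the two ends of the path at M06-2X/def2-TZVP//B3LYP-D3(BJ)/def2-SVP in the gas phase.

B: Take the guesses one at a time. The forming bond?

A: There, the blind forecast of 1.30 Å for N4-H5 at the transition state came out 0.13 Å too long, which counts as a hit.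

B: The breaking bond?

A: There, the forecast of 1.40 Å for C5-H5 came out 0.02 Å too short, which counts as a hit.

B: The place of the saddle point on the path?

A: On that, the blind forecast that the transition state would be late holds: the saddle point is late.

B: And the barrier?

A: On the barrier, the blind forecast of 72.0 kcal/mol for the barrier in electronic energy above the minimum at the reactant end of the path at M06-2X/def2-TZVP//B3LYP-D3(BJ)/def2-SVP in the gas phase came out 31.3 kcal/mol too low.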